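Which groups sit on the reacting atoms? In the diazo compound `COC(=O)[C:5](C)=[N+:6]=[N-:2]`, C5 carries a methyl group and a methyl ester group, and a double bond joins it to N6. N6 bears a formal positive charge, and the terminal N2 bears a formal negative charge. In the imine `COC[N:3]=[CH2:9]`, N3 carries a methoxymethyl group, and C9 is a methylene end, doubly bonded to N3.

What do the two molecules make? They combine into one molecule, `COC[N:3]1[N:2]=[N:6][C@:5](C)(C(=O)OC)[CH2:9]1`.

The step drawn here, read from left to right, is a 1,3-dipolar cycloaddition of a diazo compound to an imine.

Which bonds are new, and which are gone? Two bonds form: C5-C9 joins the diazo carbon to the methylene end, and N2-N3 joins the terminal nitrogen to the imine nitrogen. C5-N6 drops to a single bond, and C9-N3 drops to a single bond. No atom leaves its partner.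

What does the product look like at these atoms? It holds a five-membered ring of three nitrogens and two carbons, running N3, N2, N6, C5, C9, with a double bond between N2 and N6 and no formal charges. C5 has four single bonds, to N6, C9, the methyl group and the ester carbon, and it is drawn as one configuration. N3 has three single bonds, to N2, C9 and the methoxymethyl group.

One set of geometries, optimised at B3LYP-D3(BJ)/def2-SVP, serves both levels; each reaction energy is taken between the separate, relaxed molecules of the two sides; the comparison is of electronic energies in the gas phase.

The reaction energy of this step is -16.9 kcal/mol at B3LYP/def2-SVP, -24.6 kcal/mol at B3LYP-D3(BJ)/def2-SVP, a shift of -7.7 kcal/mol.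

In this class, with 68 steps counted, shifts run from -9.2 kcal/mol to -6.0 kcal/mol in eight cases of ten, with a median of -7.8 kcal/mol; this step is among those counted and lies inside that span.

For a further step of this class, the class's rule gives its reaction energy at B3LYP-D3(BJ)/def2-SVP as the one at B3LYP/def2-SVP less 7.8 kcal/mol, allowing 1.8 kcal/mol, that span's farthest reach from its median; the margin tells how well the one level can stand in for the other in this class, not how accurate either is.

Applied to this step, the rule turns -16.9 kcal/mol into -24.7 kcal/mol (less 7.8 kcal/mol); the calculation at B3LYP-D3(BJ)/def2-SVP has -24.6 kcal/mol, a gap of 0.1 kcal/mol, inside the margin.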